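`C[C:9](C#N)=[N+:5]=[N-:3].C[CH:4]=[S:7]`

C9 carries a methyl group and a cyano group and is bonded to N5, which is bonded to N3 in the diazo unit. C4 carries a methyl group and one hydrogen and is double-bonded to S7. The reaction as drawn is `C[C:9](C#N)=[N+:5]=[N-:3].C[CH:4]=[S:7]>>C[C@@:9]1(C#N)[N:5]=[N:3][C@H:4](C)[S:7]1`.

As drawn, from left to right, this step is a 1,3-dipolar cycloaddition of a diazo compound to a thiocarbonyl group.

Two bonds form, C9-S7 and N3-C4, and the product holds a ring of five atoms: C9, N5, N3, C4 and S7. S7-C4 drops to a single bond, and C9-N5 drops to a single bond too.

The saddle point and the minima on both sides were optimised at B3LYP-D3(BJ)/def2-SVP, and every other level here is a single point on those geometries. At the saddle point the reacting atoms form a ring of five atoms. How high is the barrier at each level? How far does each number sit from the one at the geometry's own level?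

Energies are given in electronic energy at B3LYP-D3(BJ)/def2-SVP in the gas phase and a barrier is counted from the separated molecules, unless something else is named. The calculation puts this step at a 2.3 kcal/mol barrier in electronic energy above the separated molecules at B3LYP-D3(BJ)/def2-SVP in the gas phase.

Two of the other levels share one functional and differ in basis set. One of them brings a 4.3 kcal/mol barrier in electronic energy above the separated molecules at M06-2X/6-31G(d)//B3LYP-D3(BJ)/def2-SVP in the gas phase. The other brings a 4.8 kcal/mol barrier in electronic energy above the separated molecules at M06-2X/6-311+G(d,p)//B3LYP-D3(BJ)/def2-SVP in the gas phase. A third level changes both functional and basis set, and it brings an 8.9 kcal/mol barrier in electronic energy above the separated molecules at ωB97X-D/def2-TZVP//B3LYP-D3(BJ)/def2-SVP in the gas phase. The remaining level keeps the basis set of the optimisation and brings a 1.4 kcal/mol barrier in electronic energy above the separated molecules at PBE0-D3(BJ)/def2-SVP//B3LYP-D3(BJ)/def2-SVP in the gas phase, alongside a 7.0 kcal/mol barrier in electronic energy above the complex of the two partners at PBE0-D3(BJ)/def2-SVP//B3LYP-D3(BJ)/def2-SVP in the gas phase. The depth of the complex is no sharp number here: in a double-zeta basis close partners borrow each other's basis functions, and that lowers both the complex and the transition state by a few kcal/mol against the separated molecules.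

Now the reaction energies. From the two molecules to the ring, the optimisation level gives a -27.8 kcal/mol reaction energy in electronic energy between the separate, relaxed molecules of the two sides at B3LYP-D3(BJ)/def2-SVP in the gas phase. The first of the pair gives a -35.4 kcal/mol reaction energy in electronic energy between the separate, relaxed molecules of the two sides at M06-2X/6-31G(d)//B3LYP-D3(BJ)/def2-SVP in the gas phase. The second of the pair gives a -33.6 kcal/mol reaction energy in electronic energy between the separate, relaxed molecules of the two sides at M06-2X/6-311+G(d,p)//B3LYP-D3(BJ)/def2-SVP in the gas phase. The third level gives a -30.2 kcal/mol reaction energy in electronic energy between the separate, relaxed molecules of the two sides at ωB97X-D/def2-TZVP//B3LYP-D3(BJ)/def2-SVP in the gas phase. The remaining level gives a -34.8 kcal/mol reaction energy in electronic energy between the separate, relaxed molecules of the two sides at PBE0-D3(BJ)/def2-SVP//B3LYP-D3(BJ)/def2-SVP in the gas phase.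

Now the barriers again, set against the optimisation level, in the same order. For the first of the pair, in electronic energy in the gas phase, the change from B3LYP-D3(BJ)/def2-SVP to M06-2X/6-31G(d)//B3LYP-D3(BJ)/def2-SVP raises the barrier, counted from the separated molecules, by 2.0 kcal/mol. For the second of the pair, in electronic energy in the gas phase, the change from B3LYP-D3(BJ)/def2-SVP to M06-2X/6-311+G(d,p)//B3LYP-D3(BJ)/def2-SVP raises the barrier, counted from the separated molecules, by 2.5 kcal/mol. For the third level, in electronic energy in the gas phase, the change from B3LYP-D3(BJ)/def2-SVP to ωB97X-D/def2-TZVP//B3LYP-D3(BJ)/def2-SVP raises the barrier, counted from the separated molecules, by 6.6 kcal/mol. For the level on the basis set of the optimisation, in electronic energy in the gas phase, the change from B3LYP-D3(BJ)/def2-SVP to PBE0-D3(BJ)/def2-SVP//B3LYP-D3(BJ)/def2-SVP moves the barrier, counted from the separated molecules, by 0.9 kcal/mol: the two values count as about the same.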